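`C/[C:6](O)=[CH:1]\C[C@H:7](C)[CH:5]=O`

Four reacting atoms, C1, C6, C5 and C7, make up the ring at the saddle point of `C/[C:6](O)=[CH:1]\C[C@H:7](C)[CH:5]=O>>C[C@:6](O)([CH:5]=O)[C@H:1]1C[C@@H:7]1C`. I read the left side. C6 carries a methyl group and a hydroxyl group and is double-bonded to C1. C1 is joined through a methylene carbon to C7. C7 carries a methyl group and the aldehyde carbon C5. Now the right side. C5 is bonded to C6. C7 is bonded to C1, so a three-membered ring closes, made of C1, the methylene carbon and C7. I commit to the list of changes. C7-C1 forms. C6-C5 forms. C7-C5 breaks. C6-C1 drops to a single bond.

The saddle point and the minima on both sides were optimised at B3LYP-D3(BJ)/def2-SVP. Every other level is a single point on those geometries. How high is this saddle point? How far does that number differ from level to level? And what becomes of the reaction energy? The level is B3LYP-D3(BJ)/def2-SVP in the gas phase and the energies are given in electronic energy, unless something else is named; a barrier is counted from the minimum at the reactant end of the path.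

I start with the climb on the level of the geometries, which comes to a barrier of 68.6 kcal/mol in electronic energy above the minimum at the reactant end of the path at B3LYP-D3(BJ)/def2-SVP in the gas phase. I keep the same structures and take the next name on my list, where the calculation finds a barrier of 69.5 kcal/mol in electronic energy above the minimum at the reactant end of the path at B3LYP/def2-SVP//B3LYP-D3(BJ)/def2-SVP in the gas phase. Then I change level again and write down a barrier of 67.1 kcal/mol in electronic energy above the minimum at the reactant end of the path at M06-2X/def2-TZVP//B3LYP-D3(BJ)/def2-SVP in the gas phase. The remaining level yields a barrier of 67.7 kcal/mol in electronic energy above the minimum at the reactant end of the path at ωB97M-V/def2-TZVP//B3LYP-D3(BJ)/def2-SVP in the gas phase.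

Now I turn to the two ends of the path and keep the same order. I begin with a 9.7 kcal/mol reaction energy in electronic energy between the minima at the two ends of the path at B3LYP-D3(BJ)/def2-SVP in the gas phase. Next on the list stands a 9.8 kcal/mol reaction energy in electronic energy between the minima at the two ends of the path at B3LYP/def2-SVP//B3LYP-D3(BJ)/def2-SVP in the gas phase. Then I note a 5.4 kcal/mol reaction energy in electronic energy between the minima at the two ends of the path at M06-2X/def2-TZVP//B3LYP-D3(BJ)/def2-SVP in the gas phase. The remaining entry is a 6.7 kcal/mol reaction energy in electronic energy between the minima at the two ends of the path at ωB97M-V/def2-TZVP//B3LYP-D3(BJ)/def2-SVP in the gas phase.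

That leaves the barrier shifts, one level at a time, in the order I used above. For the opening comparison, set against B3LYP-D3(BJ)/def2-SVP, B3LYP/def2-SVP//B3LYP-D3(BJ)/def2-SVP moves the barrier, counted from the minimum at the reactant end of the path, by 0.9 kcal/mol, which counts as about the same, both in electronic energy in the gas phase. I move to the next level: set against B3LYP-D3(BJ)/def2-SVP, M06-2X/def2-TZVP//B3LYP-D3(BJ)/def2-SVP lowers the barrier, counted from the minimum at the reactant end of the path, by 1.5 kcal/mol, both in electronic energy in the gas phase. One comparison remains for me to write down: set against B3LYP-D3(BJ)/def2-SVP, ωB97M-V/def2-TZVP//B3LYP-D3(BJ)/def2-SVP moves the barrier, counted from the minimum at the reactant end of the path, by 0.9 kcal/mol, which counts as about the same, both in electronic energy in the gas phase.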